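`C[C:3]1=[C:6](c2c(F)c(F)c(F)c(F)c2F)[CH2:5][S:2](=O)(=O)[CH2:9]1>>C[C:3]([C:6](c1c(F)c(F)c(F)c(F)c1F)=[CH2:5])=[CH2:9].O=[S:2]=O`

`C[C:3]1=[C:6](F)[CH2:5][S:2](=O)(=O)[CH2:9]1>>C[C:3]([C:6](F)=[CH2:5])=[CH2:9].O=[S:2]=O`

The two reactions drawn here belong to one class: read from left to right, each is a cheletropic loss of sulfur dioxide from a 3-sulfolene to a diene.

One thing differs between the two drawings: the group on C6. The pentafluorophenyl member carries a pentafluorophenyl group there, a six-membered carbon ring with five fluorine atoms, joined to C6 through its one remaining ring carbon. The fluoro member carries a single fluorine atom. Everything else is shared.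

Each reactant contains a five-membered ring with one sulfur and four carbons. Going round it: S2, C5, C6, C3, C9, back to S2. S2 bears two oxygen atoms, C5 and C9 are methylene carbons, C3 carries a methyl group, and C3 and C6 are the two ends of the ring's double bond.

In both members two bonds break, C5-S2 and C9-S2, and no new bond forms between atoms that were apart. Along the carbon chain, C5-C6 rises to a double bond, C3-C9 rises to a double bond, and C6-C3 drops to a single bond.

The varied group sits on C6. That atom keeps its three neighbours, and two of its bonds, C5-C6 and C6-C3, change order. C5, right next to it, loses its bond to S2. C9, which loses the other bond to S2, lies two bonds from C6, through C3.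

The products are sulfur dioxide, made of S2 and its two oxygens, and an open-chain diene: C5, C6, C3, C9 in a row, with methylene ends at C5 and C9, the methyl group on C3 and the varied group on C6.

Either member's barrier starts from the reactant at its lowest located minimum; the energies at both levels rest on the geometries optimised at B3LYP-D3(BJ)/def2-SVP; all barriers here are electronic energies in the gas phase; two barriers that lie 1.0 kcal/mol or less apart count as too close to call.

The barriers at B3LYP-D3(BJ)/def2-SVP are 22.6 kcal/mol for the pentafluorophenyl member and 20.0 kcal/mol for the fluoro member; the gap is 2.6 kcal/mol, and the lower barrier is the fluoro member's.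

The pentafluorophenyl member's barrier stands at 36.9 kcal/mol and the fluoro member's at 33.9 kcal/mol at ωB97M-V/def2-TZVP: the fluoro member has the lower one, by 3.0 kcal/mol.

Between B3LYP-D3(BJ)/def2-SVP and ωB97M-V/def2-TZVP the two barriers move by +14.3 kcal/mol (the pentafluorophenyl member) and +13.9 kcal/mol (the fluoro member): the gap (the fluoro member's barrier less the pentafluorophenyl member's) goes from -2.6 kcal/mol to -3.0 kcal/mol and so moves by 0.4 kcal/mol.

For the 397 pairs counted in this class, which 293 reactions make up, a gap moves by 0.6 kcal/mol in the median where a barrier moves by 13.9 kcal/mol (sizes alone), and by 1.1 kcal/mol or less in eight pairs of ten; counted over the 225 pairs whose gap is called at B3LYP-D3(BJ)/def2-SVP: the same order at ωB97M-V/def2-TZVP in 188, the other order in none, too close to call in 37; the count holds this pair too.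

When a further pair of the class is taken up, the gap at ωB97M-V/def2-TZVP is usually found within 1.1 kcal/mol of the gap at B3LYP-D3(BJ)/def2-SVP; the barriers themselves move at least twice as far: 13.9 kcal/mol in the median against 0.6 kcal/mol; these numbers are on the change of level alone, not on how true either level is.

With 0.4 kcal/mol, the move of this pair's gap lies within the 1.1 kcal/mol that eight of ten keep; and the order stands: the lower barrier is the fluoro member's at B3LYP-D3(BJ)/def2-SVP and at ωB97M-V/def2-TZVP.

How often such an estimate holds was counted on some computed cases of the class; for further cases it may hold less often.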